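Notes to self on the enamine acid closing to a cyclopropanone. What the forecaster could see: the two drawn structures, the list of bonds that change, the method and the medium. What it could not see: any energy, any length, any bond order of the calculation.

The reaction as drawn is `C/[C:2](N)=[C:1](/C)C[C:5](=O)[OH:4]>>C[C:2](N)([OH:4])[C:1]1(C)C[C:5]1=O`. The reactant `C/[C:2](N)=[C:1](/C)C[C:5](=O)[OH:4]` has a double bond C2-C1, an amino group and a methyl group on C2, a methyl group on C1, and a methylene link from C1 to the acid carbon C5. C5 carries the hydroxyl oxygen O4. In the product `C[C:2](N)([OH:4])[C:1]1(C)C[C:5]1=O` the bond C5-C1 forms, so a three-membered ring of C1, the methylene carbon and C5 closes, with the ketone oxygen still on C5. C5-O4 breaks. C2-O4 forms, which puts the hydroxyl group next to the amino group on C2. C2-C1 drops to a single bond. The reacting atoms C1, C5, O4 and C2 make a ring of four atoms at the transition state.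

Now the forecast. The forecaster pictured C1 pushing electron density onto C5 while the hydroxyl group moves over to C2. It reasoned that the four-atom arrangement would align the breaking and the forming bond to oxygen poorly. It also reasoned that closing a three-membered ketone ring should be costly, and that the open reactant would give up its conjugation. The forecaster thought that the amino group would help by taking up positive charge at C2, but it expected this help to fall short of the cost. On those grounds a high barrier was expected. The forecaster judged the product to be less stable than the reactant, and it inferred that the transition state should look like the product. For the geometry it expected the new carbon-carbon bond to be advanced but still stretched. It guessed that the breaking bond to oxygen would be stretched to the same length, with the hydroxyl group largely on its way to C2.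

Then the calculation, geometry before energy. The saddle point has a single imaginary frequency of 470i cm-1, and the path runs in one stage. The calculation gives 1.59 Å for C5-C1 and 1.94 Å for C2-O4 and 1.73 Å for C5-O4 at the transition state. For reference, the ends of the path show a C5-O4 distance of 1.35 Å at the reactant end of the path and a C5-C1 distance of 1.48 Å at the product end of the path. Between the two bonds to oxygen, C5-O4 at the transition state, 1.73 Å, is shorter than C2-O4, 1.94 Å.

How far has each bond come? A convention is needed here: by bond order is meant the Wiberg bond order in the IAO basis, by charge the IAO charge, at B3LYP-D3(BJ)/def2-SVP. By that count C5-C1 stands at 77% of its change in bond order at the transition state, and C5-O4 stands at 53% of its change in bond order. For the new bond to oxygen, C2-O4 stands at 41% of its change in bond order. The calculation also finds that along the path C2-O4 lags behind C5-C1, and that along the path C5-O4 lags behind C5-C1. Over the whole set, the three forming and breaking bonds have made 57% of their change in bond order on average at the transition state. The old double bond appears as C2-C1 with a bond order of 1.04.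

What moves in the imaginary mode? Of the stretching of the three forming and breaking bonds in the imaginary mode, C2-O4 makes up 48%, and of the stretching of the three forming and breaking bonds in the imaginary mode, C5-O4 makes up 43%. The ring bond is the remainder: of the stretching of the three forming and breaking bonds in the imaginary mode, C5-C1 makes up 9%.

The charges are worth a line, given the forecaster's idea about C2. The calculation puts 0.12 e on C2 at the reactant end of the path and 0.31 e on C2 at the transition state. On the migrating oxygen it puts -0.48 e on O4 at the reactant end of the path and -0.58 e on O4 at the transition state.

Energies next, with the convention stated: the level is M06-2X/def2-TZVP//B3LYP-D3(BJ)/def2-SVP in the gas phase and the energies are given in electronic energy, unless something else is named; a barrier is counted from the minimum at the reactant end of the path. The calculation gives a barrier of 72.5 kcal/mol in electronic energy above the minimum at the reactant end of the path at M06-2X/def2-TZVP//B3LYP-D3(BJ)/def2-SVP in the gas phase. Across the whole step it gives a reaction energy of 36.3 kcal/mol in electronic energy between the minima at the two ends of the path at M06-2X/def2-TZVP//B3LYP-D3(BJ)/def2-SVP in the gas phase.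

Verdicts, item by item. On the height of the climb: the blind forecast of 58.0 kcal/mol for the barrier in electronic energy above the minimum at the reactant end of the path at M06-2X/def2-TZVP//B3LYP-D3(BJ)/def2-SVP in the gas phase came out 14.5 kcal/mol too low. On where the saddle point sits: the blind forecast that the transition state would be late does not hold: the transition state is central. On the ring-closing bond: the blind forecast of 1.90 Å for C5-C1 at the transition state came out 0.31 Å too long. On the bond that lets the hydroxyl group go: the forecast of 1.90 Å for C5-O4 came out 0.17 Å too long.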